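`CC(=O)[N-:3][N+:7](C)=[CH2:2].O=[N+]([O-])[CH:5]=[CH2:8]>>CC(=O)[N:3]1[N:7](C)[CH2:2][C@H:5]([N+](=O)[O-])[CH2:8]1`

`CC(=O)[N-:3][N+:7](C)=[CH2:2].C[CH:5]=[CH2:8]>>CC(=O)[N:3]1[N:7](C)[CH2:2][C@@H:5](C)[CH2:8]1`

One class holds both reactions shown: taken from left to right as drawn, either one is a 1,3-dipolar cycloaddition of an azomethine imine to an alkene.

Both reactions use the same azomethine imine on the left-hand side. It is a chain of three atoms, C2, N7 and N3. C2 is a methylene end, double-bonded to N7; N7 carries a methyl group and the formal positive charge; N3 carries an acetyl group and the formal negative charge. Beside it stands an alkene, C5 double-bonded to C8, with C8 as the methylene end. The nitro member has nitroethene there, and the methyl member has propene. On the right-hand side of each reaction stands one molecule, a five-membered ring running N3, N7, C2, C5, C8, with the formal charges on N3 and N7 gone. Two bonds form: C2-C5 and N3-C8. C2-N7 drops to a single bond, and C5-C8 drops to a single bond. The one group changed from member to member is the group on C5: a nitro group in the nitro member, a methyl group in the methyl member. On the left-hand side it sits on the alkene carbon C5, on the right-hand side on the ring carbon C5, now bonded to C2 and C8. On each side that is directly on an atom whose bonds change.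

A reaction energy is, for both members, the difference between the separate, relaxed molecules of the two sides, left-hand side subtracted from right-hand side; neither the level nor the medium changes: each number is a reaction energy at B3LYP-D3(BJ)/def2-SVP in the gas phase; which member has the lower, that is the more negative, reaction energy is said only for differences above 1.0 kcal/mol; reactants and products keep the structures optimised at B3LYP-D3(BJ)/def2-SVP, where their harmonic frequencies are computed as well; free energy is meant at 298.15 K, with each molecule as an ideal gas at 1 atm; a product that is one molecule has less free motion than the two reactants had, and only the free energy counts that loss of entropy.

The nitro member's reaction energy in electronic energy amounts to -47.7 kcal/mol, the methyl member's to -47.2 kcal/mol; with a difference of 0.5 kcal/mol no lower member is named.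

For the reaction energy in free energy the calculation returns -30.0 kcal/mol for the nitro member and -28.8 kcal/mol for the methyl member: a difference of 1.2 kcal/mol, and the nitro member lies lower.

The methyl member's reaction energy less the nitro member's equals the energy of an exchange on paper, in which the methyl member's reaction runs forwards and the nitro member's backwards.

Between electronic energy and free energy the shifts in reaction energy are +17.7 kcal/mol for the nitro member, +18.4 kcal/mol for the methyl member; the difference was +0.5 kcal/mol and becomes +1.2 kcal/mol: a change of 0.7 kcal/mol.

From 146 reactions of this class 113 pairs were formed and counted: the median sizes are 18.5 kcal/mol for the shift of a reaction energy and 0.6 kcal/mol for the change of a difference; in eight pairs out of ten the change stays at 1.0 kcal/mol or less; 82 pairs can be ranked in electronic energy, and in free energy the ranking is unchanged in 72, reversed in none and lost, as too close, in 10; this pair was itself counted.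

On a further pair from this class, the difference in electronic energy serves as the estimate in free energy, to within 1.0 kcal/mol eight times out of ten; of the 82 ranked pairs the ranking survives in 72; single reaction energies are shifted at least twice as much, 18.5 kcal/mol against 0.6 kcal/mol in the median; the 1.0 kcal/mol reflects how the differences scatter, not how accurate the harmonic treatment is.

Held against that rule, this pair's difference changes by 0.7 kcal/mol, within the rule's 1.0 kcal/mol; in electronic energy no lower member can be named, while in free energy the nitro member lies lower.

How often such an estimate holds was counted on some computed cases of the class; for further cases it may hold less often.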